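What the forecaster could see were the structures of the two reacting molecules and of the product, the bonds that change, the level and the medium; what it could not see was any number from the calculation. The reaction as drawn is `CC(=O)/[CH:3]=[N+:6](\C)[CH2-:1].C[CH:9]=[CH2:7]>>CC(=O)[C@H:3]1[N:6](C)[CH2:1][C@H:9](C)[CH2:7]1`. As drawn, from left to right, this step is a 1,3-dipolar cycloaddition of an azomethine ylide to an alkene. In the labels of that scheme, partner A is `[CH2-:1]/[N+:6](C)=[CH:3]/C(C)=O`, which bears C1, C3 and N6, and partner B is `[CH2:7]=[CH:9]C`, which bears C7 and C9.

The drawing alone settles a good deal. C1 is an unsubstituted methylene end, C3 carries the acetyl group, and N6 stands between them with its methyl group. In partner B, C9 carries the methyl group and C7 is the terminal methylene. C3-C7 and C1-C9 are the two new bonds, and the drawn double bonds C7-C9 and C3-N6 drop to single bonds. The product as drawn holds a five-membered ring.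

The forecaster reasoned that C1 should bear most of the negative charge of the ylide, which is probably mistaken, since that charge is better stabilised on C3 and the acetyl oxygen. It reasoned that C1 would have to reach C9, and that the methyl group should leave C9 less able to accept electron density. The forecaster expected the acetyl group to pull electron density away from C3, and, probably mistakenly, it expected that terminus to be the electron-poor end of the dipole, a role that better fits the iminium-like C1. On the forecaster's premise, C3 would then pair with C7, which should be the unhindered carbon and should carry the larger lobe of the filled pi orbital of partner B. The forecaster concluded that C3-C7 should be the more developed interaction at the transition state, and it expected that bond to be clearly shorter than C1-C9. The forecaster argued that the step should release much energy because two pi bonds would become two sigma bonds. It concluded that the transition state should be early, with long forming bonds. The forecaster thought the acetyl group would stabilise the ylide, and it thought partner B would be only a modest partner. It expected the barrier to be low but not negligible. The forecaster guessed a figure for the barrier and a length for each forming bond.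

Turning to the calculation, the saddle point carries a single imaginary frequency of 361i cm-1, and along the path the bonds change in one stage. At the bond to the acetyl-bearing carbon, the optimised structure has C3-C7 at 2.45 Å at the transition state. The forecast of 2.20 Å for C3-C7 came out 0.25 Å too short. At the other forming bond, the same structure has C1-C9 at 2.27 Å. The forecast of 2.45 Å for C1-C9 came out 0.18 Å too long. C3-C7 at the transition state, 2.45 Å, is longer than C1-C9, 2.27 Å. For comparison, the path ends with C3-C7 at 1.56 Å at the product end of the path and C1-C9 at 1.56 Å.

For the electronic structure of the saddle point, charges are IAO charges and bond orders are Wiberg bond orders in the IAO basis, at B3LYP-D3(BJ)/def2-SVP. The forming bonds there show a bond order of 0.26 for C3-C7 at the transition state and a bond order of 0.33 for C1-C9. Of the bonds already present, the same structure has a bond order of 1.60 for C7-C9 and a bond order of 1.36 for C1-N6. Put as progress, C3-C7 has made 25% of its change in bond order, and C1-C9 has made 32% of its change in bond order. The forecast that C3-C7 would be the shorter and more developed bond does not hold. On average the two forming bonds stand at 29% of their change in bond order. As to where the saddle point lies along the path, the blind forecast that the transition state would be early holds: this is an early transition state.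

Between the frontier orbitals of the two molecules, the gap from the HOMO of partner A to the LUMO of partner B at B3LYP-D3(BJ)/def2-SVP, 5.6 eV, and the gap from the HOMO of partner B to the LUMO of partner A at B3LYP-D3(BJ)/def2-SVP, 5.5 eV, are about the same. As for the charge that passes between them, partner A has given up 0.07 e of charge at the transition state, and partner B has taken up 0.07 e of charge at the transition state.

For the energies that remain, unless something else is named, an energy here is an electronic energy at PBE0-D3(BJ)/def2-TZVP on geometries from B3LYP-D3(BJ)/def2-SVP in the gas phase, and a barrier is counted from the separated molecules. Across the whole step the calculation gives a reaction energy of -58.7 kcal/mol in electronic energy between the separate, relaxed molecules of the two sides at PBE0-D3(BJ)/def2-TZVP//B3LYP-D3(BJ)/def2-SVP in the gas phase. The climb to the saddle point comes out as a 2.6 kcal/mol barrier in electronic energy above the separated molecules at PBE0-D3(BJ)/def2-TZVP//B3LYP-D3(BJ)/def2-SVP in the gas phase. The blind forecast of 11.0 kcal/mol for the barrier in electronic energy above the separated molecules at PBE0-D3(BJ)/def2-TZVP//B3LYP-D3(BJ)/def2-SVP in the gas phase came out 8.4 kcal/mol too high.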